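Look at the two ends of the chain in `C=C(c1cccnc1)/[CH:1]=[CH:9]\[CH:4]=[CH:8]/[CH3:3]>>C=C(c1cccnc1)[CH2:1]/[CH:9]=[CH:4]\[CH:8]=[CH2:3]`. C3 is the methyl carbon, and it is bonded to C8. C1 stands at the other end of the chain, and it carries the carbon that bears both the methylene and the pyridine ring. C9 and C4 lie between them. On the left, C9-C1 and C8-C4 are drawn as double bonds, and C4-C9 and C3-C8 as single bonds. Across the arrow, H3-C3 breaks and H3-C1 forms. C3-C8 rises to a double bond, and so does C4-C9, while C8-C4 and C9-C1 each drop to a single bond. C1 ends up with two hydrogens, and C3 becomes a methylene end.

The step drawn here, read from left to right, is a [1,5]-sigmatropic hydrogen shift.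

The forecaster reasoned that conjugation from the diene into the methylene and the pyridine ring would stabilise the reactant. It reasoned that part of this conjugation would be given up at the transition state and that the barrier would go up with it. The forecaster argued that a hydrogen leaving a methyl group would get no extra help. The forecaster reasoned that the tetrahedral C1 in the product would interrupt the conjugation and lose one link. The forecaster thought that trading an internal disubstituted alkene for a terminal monosubstituted one would cost energy as well. The product should therefore lie uphill of the reactant.

For the numbers that come, unless something else is named, an energy here is an electronic energy at ωB97M-V/def2-TZVP on geometries from B3LYP-D3(BJ)/def2-SVP in the gas phase and a barrier is counted from the reactant at its lowest located minimum.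

How high is the climb? For this shift the calculation gives a 40.1 kcal/mol barrier in electronic energy above the reactant at its lowest located minimum at ωB97M-V/def2-TZVP//B3LYP-D3(BJ)/def2-SVP in the gas phase.

The blind forecast of 37.0 kcal/mol for the barrier in electronic energy above the reactant at its lowest located minimum at ωB97M-V/def2-TZVP//B3LYP-D3(BJ)/def2-SVP in the gas phase lies 3.1 kcal/mol under the calculated value.

Zero-point energy comes next, with a 37.2 kcal/mol barrier in electronic energy with zero-point energy above the reactant at its lowest located minimum at ωB97M-V/def2-TZVP//B3LYP-D3(BJ)/def2-SVP in the gas phase. The next kind of energy brings a 36.3 kcal/mol barrier in enthalpy above the reactant at its lowest located minimum at ωB97M-V/def2-TZVP//B3LYP-D3(BJ)/def2-SVP in the gas phase. Free energy then stands as a 38.6 kcal/mol barrier in free energy (harmonic, 1 atm) above the reactant at its lowest located minimum at ωB97M-V/def2-TZVP//B3LYP-D3(BJ)/def2-SVP in the gas phase.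

In the treatment of low modes after Grimme, each vibration's entropy lies between that of a harmonic oscillator and that of a free rotor, the softer the vibration the closer to the rotor, while zero-point energy and enthalpy stay harmonic. With that treatment the saddle point stands at a 38.3 kcal/mol barrier in free energy (low modes after Grimme, 1 atm) above the reactant at its lowest located minimum at ωB97M-V/def2-TZVP//B3LYP-D3(BJ)/def2-SVP in the gas phase.

The standard state is the last thing to vary. The harmonic treatment has a 38.6 kcal/mol barrier in free energy (harmonic, 1 M) above the reactant at its lowest located minimum at ωB97M-V/def2-TZVP//B3LYP-D3(BJ)/def2-SVP in the gas phase. The treatment after Grimme has a 38.3 kcal/mol barrier in free energy (low modes after Grimme, 1 M) above the reactant at its lowest located minimum at ωB97M-V/def2-TZVP//B3LYP-D3(BJ)/def2-SVP in the gas phase.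

Counted another way, the saddle point stands at a 37.9 kcal/mol barrier in electronic energy above the minimum at the reactant end of the path at ωB97M-V/def2-TZVP//B3LYP-D3(BJ)/def2-SVP in the gas phase.

Where does the step lead? The shift has a reaction energy that comes to 2.7 kcal/mol in electronic energy between the reactant and the product, each at its lowest located minimum at ωB97M-V/def2-TZVP//B3LYP-D3(BJ)/def2-SVP in the gas phase. The path has a reaction energy that comes to 2.4 kcal/mol in electronic energy between the minima at the two ends of the path at ωB97M-V/def2-TZVP//B3LYP-D3(BJ)/def2-SVP in the gas phase. The optimised structures have a reaction energy that comes to 4.0 kcal/mol in electronic energy between the minima at the two ends of the path at B3LYP-D3(BJ)/def2-SVP in the gas phase.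

The blind forecast of 7.0 kcal/mol for the reaction energy in electronic energy between the reactant and the product, each at its lowest located minimum at ωB97M-V/def2-TZVP//B3LYP-D3(BJ)/def2-SVP in the gas phase lies 4.3 kcal/mol over the calculated value.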